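`FC(F)(F)[C@H:7]([CH:9]=[CH2:4])[O:6][C:2](C(F)(F)F)=[NH:5]`

Bonds to make and break: N5-C4 forms and O6-C7 breaks. The reactant is `[CH2:4]=[CH:9][C@H:7]([O:6][C:2](=[NH:5])C(F)(F)F)C(F)(F)F` and the product is `[O:6]=[C:2]([NH:5][CH2:4]/[CH:9]=[CH:7]\C(F)(F)F)C(F)(F)F`. The rest of the change can be read off the drawings: C2-O6 rises to a double bond, N5-C2 drops to a single bond, C7-C9 rises to a double bond and C9-C4 drops to a single bond. N5 starts out doubly bonded to C2 and finishes on the methylene end, C4, while O6 finishes doubly bonded to C2. One trifluoromethyl group stays on C2 and the other stays on C7.

As drawn, from left to right, this step is a [3,3]-sigmatropic rearrangement of an allylic imidate to an amide (the Overman type).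

The saddle point and the minima on both sides were optimised at B3LYP-D3(BJ)/def2-SVP, and every other level here is a single point on those geometries. At the saddle point, the reacting atoms N5, C2, O6, C7, C9 and C4 form a ring of six atoms, a chair. Open questions for later me: how high is the barrier of this step, what number does each of the other levels put on it, and what does the reaction energy come to at each level?

Convention for these notes: unless something else is named, an energy here is an electronic energy at B3LYP-D3(BJ)/def2-SVP in the gas phase, and a barrier is counted from the reactant at its lowest located minimum. The path over the chair saddle point carries a 35.0 kcal/mol barrier in electronic energy above the reactant at its lowest located minimum at B3LYP-D3(BJ)/def2-SVP in the gas phase. Now the other levels in turn, sorted by name. The first single point returns a 36.3 kcal/mol barrier in electronic energy above the reactant at its lowest located minimum at B3LYP/6-31G(d)//B3LYP-D3(BJ)/def2-SVP in the gas phase. The second one returns a 36.3 kcal/mol barrier in electronic energy above the reactant at its lowest located minimum at B3LYP-D3(BJ)/def2-TZVP//B3LYP-D3(BJ)/def2-SVP in the gas phase. Next comes a 37.7 kcal/mol barrier in electronic energy above the reactant at its lowest located minimum at PBE0-D3(BJ)/def2-SVP//B3LYP-D3(BJ)/def2-SVP in the gas phase. After that, the calculation has a 40.3 kcal/mol barrier in electronic energy above the reactant at its lowest located minimum at M06-2X/6-31G(d)//B3LYP-D3(BJ)/def2-SVP in the gas phase. The final single point yields a 41.4 kcal/mol barrier in electronic energy above the reactant at its lowest located minimum at ωB97M-V/def2-TZVP//B3LYP-D3(BJ)/def2-SVP in the gas phase.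

Now the reaction energies, starting from the geometry's own level and keeping the same order. For the step from reactant to product, the calculation has a reaction energy in electronic energy between the separate, relaxed molecules of the two sides at B3LYP-D3(BJ)/def2-SVP in the gas phase that comes to -19.8 kcal/mol. Next comes a reaction energy in electronic energy between the separate, relaxed molecules of the two sides at B3LYP/6-31G(d)//B3LYP-D3(BJ)/def2-SVP in the gas phase that comes to -18.6 kcal/mol. Then there is a reaction energy in electronic energy between the separate, relaxed molecules of the two sides at B3LYP-D3(BJ)/def2-TZVP//B3LYP-D3(BJ)/def2-SVP in the gas phase that comes to -18.4 kcal/mol. The same step also carries a reaction energy in electronic energy between the separate, relaxed molecules of the two sides at PBE0-D3(BJ)/def2-SVP//B3LYP-D3(BJ)/def2-SVP in the gas phase that comes to -20.7 kcal/mol. After that stands a reaction energy in electronic energy between the separate, relaxed molecules of the two sides at M06-2X/6-31G(d)//B3LYP-D3(BJ)/def2-SVP in the gas phase that comes to -16.8 kcal/mol. The final single point yields a reaction energy in electronic energy between the separate, relaxed molecules of the two sides at ωB97M-V/def2-TZVP//B3LYP-D3(BJ)/def2-SVP in the gas phase that comes to -16.6 kcal/mol.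

Last come the shifts in the barrier against the geometry's own level, in the order used above. For the first single point, set against B3LYP-D3(BJ)/def2-SVP, B3LYP/6-31G(d)//B3LYP-D3(BJ)/def2-SVP raises the barrier, counted from the reactant at its lowest located minimum, by 1.3 kcal/mol, both in electronic energy in the gas phase. Taking the second, set against B3LYP-D3(BJ)/def2-SVP, B3LYP-D3(BJ)/def2-TZVP//B3LYP-D3(BJ)/def2-SVP raises the barrier, counted from the reactant at its lowest located minimum, by 1.3 kcal/mol, both in electronic energy in the gas phase. For the third, set against B3LYP-D3(BJ)/def2-SVP, PBE0-D3(BJ)/def2-SVP//B3LYP-D3(BJ)/def2-SVP raises the barrier, counted from the reactant at its lowest located minimum, by 2.7 kcal/mol, both in electronic energy in the gas phase. On the fourth, set against B3LYP-D3(BJ)/def2-SVP, M06-2X/6-31G(d)//B3LYP-D3(BJ)/def2-SVP raises the barrier, counted from the reactant at its lowest located minimum, by 5.3 kcal/mol, both in electronic energy in the gas phase. And for the fifth, set against B3LYP-D3(BJ)/def2-SVP, ωB97M-V/def2-TZVP//B3LYP-D3(BJ)/def2-SVP raises the barrier, counted from the reactant at its lowest located minimum, by 6.4 kcal/mol, both in electronic energy in the gas phase.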